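`C/[N:4]=[CH:7]/C.C[NH:9][CH2:1]O`

Begin with four atoms, N4, C7, N9 and C1: at the saddle point of this step they make up a ring of four atoms, and every bond that changes is an edge of it. Here is the reaction as drawn: `C/[N:4]=[CH:7]/C.C[NH:9][CH2:1]O>>C[N:4]([CH:7](C)[NH:9]C)[CH2:1]O`. The bonds that change in this step: two carbon-nitrogen bonds form, a carbon-nitrogen bond breaks and a carbon-nitrogen double bond becomes a single bond; the members of its class, steps that start from two molecules, drawn from a public data set and recomputed here, share this pattern. Of a structure only the changing bonds, and which of them have an atom in common, decide on membership; 10 non-hydrogen atoms is the largest member's size.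

What are the two molecules? On the left you have an imine, `C/[CH:7]=[N:4]/C`, with its carbon-nitrogen double bond between C7 and N4. N4 carries a methyl group, and C7 carries a methyl group and one hydrogen. The other molecule is `C[NH:9][CH2:1]O`: N9 carries a methyl group, one hydrogen and the carbon C1, and C1 is a methylene carbon with a hydroxyl group on it.

Which bonds change at N9? C1-N9 breaks and N9-C7 forms, in the same step. And at N4? C1-N4 forms and C7-N4 drops to a single bond. What is new in the product, `C[NH:9][CH:7](C)[N:4](C)[CH2:1]O`? The hydroxymethyl group now stands on N4, next to that atom's methyl group and C7. C7 now bears both nitrogens, N4 and N9, besides its methyl group and its hydrogen.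

Measured from the separated molecules, the two barriers share one level, B3LYP-D3(BJ)/def2-SVP in the gas phase, which also gave geometries and harmonic frequencies; in this class two molecules meet at the saddle point. Vibrations keep half a quantum each even at absolute zero: the zero-point energy; its change on the way to the saddle point goes into the barrier. +0.1 kcal/mol: that is the correction of this step, whose barrier is 65.3 kcal/mol in electronic energy and 65.4 kcal/mol with zero-point energy. The class is counted over 102 steps: their median correction is +1.2 kcal/mol, and four in five of them fall between +0.1 kcal/mol and +1.9 kcal/mol; the step told here lies at the lower end of that range. With only the electronic barrier of a further step in hand: add 1.2 kcal/mol, keep 1.1 kcal/mol as margin; at least four of five counted steps lay inside. This step's own sum, 66.5 kcal/mol, misses the computed 65.4 kcal/mol by 1.1 kcal/mol: inside the margin. B3LYP-D3(BJ)/def2-SVP puts this step's electronic barrier too low: on the same geometries ωB97M-V/def2-TZVP gives 72.8 kcal/mol.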